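How far does the barrier for the addition of `C[C:7](C)=[S+:9][O-:2]` to `[CH:4]#[CH:8]`, which gives `CC1(C)C=COS1`, differ from level to level of theory on the same optimised structures?

The ring of atoms in which the bonds change runs through C7, S9, O2, C8 and C4: at the saddle point these reacting atoms form a ring of five atoms. C7, which carries the two methyl groups, is the carbon of the carbon-sulfur double bond, and S9 carries the oxygen O2. The new bonds are C7-C4 and O2-C8, so two bonds form. C7-S9 drops to a single bond, and C4-C8 is drawn as a triple bond in the reactant and as a double bond in the product.

The saddle point and the minima on both sides were optimised at B3LYP-D3(BJ)/def2-SVP; each further level is a single point on those structures. How high is the step, and what energy lies between its two sides? Barriers are counted from the separated molecules; unless something else is named they are given in electronic energy, in the gas phase, at B3LYP-D3(BJ)/def2-SVP. The step has a barrier in electronic energy above the separated molecules at B3LYP-D3(BJ)/def2-SVP in the gas phase that comes to 14.8 kcal/mol. Between its two sides the calculation places a reaction energy in electronic energy between the separate, relaxed molecules of the two sides at B3LYP-D3(BJ)/def2-SVP in the gas phase that comes to -60.5 kcal/mol.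

What do the other levels assign to the same structures? Take the first single point. The saddle point here carries a barrier in electronic energy above the separated molecules at M06-2X/6-31G(d)//B3LYP-D3(BJ)/def2-SVP in the gas phase that comes to 17.0 kcal/mol. For the whole step the same calculation has a reaction energy in electronic energy between the separate, relaxed molecules of the two sides at M06-2X/6-31G(d)//B3LYP-D3(BJ)/def2-SVP in the gas phase that comes to -65.1 kcal/mol. Set against B3LYP-D3(BJ)/def2-SVP, M06-2X/6-31G(d)//B3LYP-D3(BJ)/def2-SVP raises the barrier, counted from the separated molecules, by 2.2 kcal/mol, both in electronic energy in the gas phase.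

The next two single points differ in basis set alone. Taking the first of them, the step has a barrier in electronic energy above the separated molecules at PBE0-D3(BJ)/def2-SVP//B3LYP-D3(BJ)/def2-SVP in the gas phase that comes to 14.1 kcal/mol. Its two sides are separated by a reaction energy in electronic energy between the separate, relaxed molecules of the two sides at PBE0-D3(BJ)/def2-SVP//B3LYP-D3(BJ)/def2-SVP in the gas phase that comes to -67.6 kcal/mol. Set against B3LYP-D3(BJ)/def2-SVP, PBE0-D3(BJ)/def2-SVP//B3LYP-D3(BJ)/def2-SVP moves the barrier, counted from the separated molecules, by 0.7 kcal/mol, which counts as about the same, both in electronic energy in the gas phase. The second of the pair assigns the step a barrier in electronic energy above the separated molecules at PBE0-D3(BJ)/def2-TZVP//B3LYP-D3(BJ)/def2-SVP in the gas phase that comes to 20.7 kcal/mol. Its two sides are separated by a reaction energy in electronic energy between the separate, relaxed molecules of the two sides at PBE0-D3(BJ)/def2-TZVP//B3LYP-D3(BJ)/def2-SVP in the gas phase that comes to -51.3 kcal/mol. Set against B3LYP-D3(BJ)/def2-SVP, PBE0-D3(BJ)/def2-TZVP//B3LYP-D3(BJ)/def2-SVP raises the barrier, counted from the separated molecules, by 5.9 kcal/mol, both in electronic energy in the gas phase.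

One single point remains. What does it give for the same saddle point? The step has a barrier in electronic energy above the separated molecules at ωB97X-D/def2-SVP//B3LYP-D3(BJ)/def2-SVP in the gas phase that comes to 19.4 kcal/mol. For its two sides the calculation yields a reaction energy in electronic energy between the separate, relaxed molecules of the two sides at ωB97X-D/def2-SVP//B3LYP-D3(BJ)/def2-SVP in the gas phase that comes to -64.7 kcal/mol. Set against B3LYP-D3(BJ)/def2-SVP, ωB97X-D/def2-SVP//B3LYP-D3(BJ)/def2-SVP raises the barrier, counted from the separated molecules, by 4.6 kcal/mol, both in electronic energy in the gas phase. Outside that comparison, ωB97M-V/def2-TZVP, which benchmarks usually find more accurate, gives this step a barrier of 24.2 kcal/mol and a reaction energy of -48.5 kcal/mol on the same geometries.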